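Student: How far does the barrier of this step differ from one level of theory to another?

Tutor: Let's start with the drawn structures and take it slowly. The step is `O=[C:7]=[N:4]C(O)O.C=[CH2:2]>>C=[CH:2][C:7](=O)[NH:4]C(O)O`. In the left-hand molecule, C7 carries a doubly bonded oxygen and is doubly bonded to N4, and N4 in turn carries a carbon with two hydroxyl groups. In the partner, C2 carries H2 and is doubly bonded to a methylene end. Now compare the two sides of the arrow. C7-C2 forms and N4-H2 forms, C2-H2 breaks, and N4-C7 drops to a single bond. In the product, C7 keeps its oxygen and links C2 to N4, and N4 holds the former H2. At the saddle point, the reacting atoms form a ring of four atoms.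

The saddle point and the minima on both sides were optimised at B3LYP-D3(BJ)/def2-SVP, and every other level is a single point on those geometries. Two questions are open. What does each of the other levels do to the barrier, and how high is the barrier at each one?

Unless something else is named, an energy here is an electronic energy at B3LYP-D3(BJ)/def2-SVP in the gas phase, and a barrier is counted from the separated molecules. Let's take the shifts before the barriers, one functional after another. We begin with the level that uses the same basis set as the geometry's own level: going from B3LYP-D3(BJ)/def2-SVP to B3LYP/def2-SVP//B3LYP-D3(BJ)/def2-SVP, in electronic energy in the gas phase, raises the barrier, counted from the separated molecules, by 4.0 kcal/mol. Next comes a level that differs in both its functional and its basis set: going from B3LYP-D3(BJ)/def2-SVP to M06-2X/def2-TZVP//B3LYP-D3(BJ)/def2-SVP, in electronic energy in the gas phase, raises the barrier, counted from the separated molecules, by 5.7 kcal/mol. The remaining level shares that second basis set: going from B3LYP-D3(BJ)/def2-SVP to ωB97M-V/def2-TZVP//B3LYP-D3(BJ)/def2-SVP, in electronic energy in the gas phase, raises the barrier, counted from the separated molecules, by 4.4 kcal/mol.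

Now for the barriers themselves, in the same order of levels. The barrier in electronic energy above the separated molecules in the gas phase, always with the saddle point and the minima on both sides as optimised at B3LYP-D3(BJ)/def2-SVP, comes to 55.8 kcal/mol at B3LYP-D3(BJ)/def2-SVP, 59.9 kcal/mol at B3LYP/def2-SVP, 61.5 kcal/mol at M06-2X/def2-TZVP and 60.3 kcal/mol at ωB97M-V/def2-TZVP.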